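On the left of `CC[C:6](=[CH2:7])[CH2:4][O:5][S@@:9](C)=O>>CC[C:6]([CH2:7][S@:9](C)(=O)=[O:5])=[CH2:4]`, C6 carries an ethyl group and stands between two methylene carbons: C7, at the end of the double bond, and C4, which holds O5. O5 links C4 to S9, and S9 bears a methyl group and a doubly bonded oxygen.

What has to change to reach the right-hand side? C7-S9 forms and C4-O5 breaks. C6-C4 rises to a double bond, C7-C6 drops to a single bond, and O5-S9 rises to a double bond. S9 then carries two doubly bonded oxygens and the methyl group, and it is bonded to C7. At the transition state the reacting atoms form a ring of five atoms. The step drawn here, read from left to right, is a [2,3] rearrangement of an allyl sulfinate to an allyl sulfone.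

How high is the barrier of this step, and which number does that word refer to, when one saddle point can be quoted in several ways? Unless something else is named, barriers are counted from the reactant at its lowest located minimum and given in electronic energy, in the gas phase, at ωB97M-V/def2-TZVP//B3LYP-D3(BJ)/def2-SVP. On that footing the calculation finds a barrier that comes to 36.4 kcal/mol in electronic energy above the reactant at its lowest located minimum at ωB97M-V/def2-TZVP//B3LYP-D3(BJ)/def2-SVP in the gas phase.

What happens to this number when the kind of energy changes? Zero-point energy comes next, with a barrier that comes to 35.3 kcal/mol in electronic energy with zero-point energy above the reactant at its lowest located minimum at ωB97M-V/def2-TZVP//B3LYP-D3(BJ)/def2-SVP in the gas phase. Enthalpy brings a barrier that comes to 34.9 kcal/mol in enthalpy above the reactant at its lowest located minimum at ωB97M-V/def2-TZVP//B3LYP-D3(BJ)/def2-SVP in the gas phase. Free energy with harmonic modes brings a barrier that comes to 36.5 kcal/mol in free energy (harmonic, 1 atm) above the reactant at its lowest located minimum at ωB97M-V/def2-TZVP//B3LYP-D3(BJ)/def2-SVP in the gas phase. A different treatment of the low modes leads to a barrier that comes to 35.9 kcal/mol in free energy (low modes after Grimme, 1 atm) above the reactant at its lowest located minimum at ωB97M-V/def2-TZVP//B3LYP-D3(BJ)/def2-SVP in the gas phase.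

What does the choice of standard state do to a free energy? The standard state names the concentration at which each dissolved species is counted. With harmonic modes, the computed step has a barrier that comes to 36.5 kcal/mol in free energy (harmonic, 1 M) above the reactant at its lowest located minimum at ωB97M-V/def2-TZVP//B3LYP-D3(BJ)/def2-SVP in the gas phase. With the low modes treated apart, it has a barrier that comes to 35.9 kcal/mol in free energy (low modes after Grimme, 1 M) above the reactant at its lowest located minimum at ωB97M-V/def2-TZVP//B3LYP-D3(BJ)/def2-SVP in the gas phase.

What do other levels of theory give on the same geometries? Level after level on the same structures (the saddle point and the minima on both sides, from B3LYP-D3(BJ)/def2-SVP), the barrier in electronic energy above the reactant at its lowest located minimum in the gas phase reads 35.7 kcal/mol at B3LYP-D3(BJ)/def2-SVP, 41.5 kcal/mol at M06-2X/6-311+G(d,p), 42.4 kcal/mol at M06-2X/6-31G(d) and 36.4 kcal/mol at ωB97M-V/def2-TZVP. Set against the level of the geometry, in electronic energy in the gas phase, the change from B3LYP-D3(BJ)/def2-SVP to M06-2X/6-311+G(d,p)//B3LYP-D3(BJ)/def2-SVP raises the barrier, counted from the reactant at its lowest located minimum, by 5.8 kcal/mol. Likewise, in electronic energy in the gas phase, the change from B3LYP-D3(BJ)/def2-SVP to M06-2X/6-31G(d)//B3LYP-D3(BJ)/def2-SVP raises the barrier, counted from the reactant at its lowest located minimum, by 6.7 kcal/mol.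

Where does the step lead? The step has a reaction energy of 3.9 kcal/mol in electronic energy between the minima at the two ends of the path at B3LYP-D3(BJ)/def2-SVP in the gas phase. The step shows a reaction energy of -10.6 kcal/mol in electronic energy between the minima at the two ends of the path at ωB97M-V/def2-TZVP//B3LYP-D3(BJ)/def2-SVP in the gas phase.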